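`C[C@@H:1]1[CH:8]=[C:3](c2ncco2)[CH2:2][N:4]=[N:7]1`

A methyl group stands on C1, and an oxazole ring, bound through the carbon between its oxygen and nitrogen, stands on C3, next to the methylene carbon C2, in the step `C[C@@H:1]1[CH:8]=[C:3](c2ncco2)[CH2:2][N:4]=[N:7]1>>C/[CH:1]=[CH:8]\[C:3](c1ncco1)=[CH2:2].[N:4]#[N:7]`. The step drawn here, read from left to right, is a retro-Diels-Alder loss of dinitrogen from a 3,6-dihydropyridazine to a diene. The reactant `C[C@@H:1]1[CH:8]=[C:3](c2ncco2)[CH2:2][N:4]=[N:7]1` is a six-membered ring with two adjacent nitrogen atoms joined by a double bond and with one carbon-carbon double bond. In this ring, N7 is bonded to C1 and N4 to C2, while C1 and C2 are linked through C8 and C3. C1 carries the methyl group and one hydrogen and is drawn as a stereocentre of defined configuration; C2 carries two hydrogens, C8 carries one, and C3 carries none. The two bonds that break are C1-N7 and C2-N4, and no bond forms between atoms unconnected in the reactant. Two molecules stand on the product side. One is dinitrogen, `[N:4]#[N:7]`, in which N4-N7 rises to a triple bond. The other is the open-chain diene `[CH2:2]=[C:3](/[CH:8]=[CH:1]\C)c1ncco1`: C1-C8 rises to a double bond, C3-C2 rises to a double bond, and C8-C3 drops to a single bond. C2 is now a methylene end. The C1-C8 double bond is drawn with the methyl group and C3 on the same side, and C1 is no longer a stereocentre. All energies are electronic energies in the gas phase; the two levels differ in how the energy is computed, not in the structures: the geometries are those of B3LYP-D3(BJ)/def2-SVP; reaction energies are differences between the separate, relaxed molecules of the two sides. For this step the calculation gives a reaction energy of -26.6 kcal/mol at B3LYP-D3(BJ)/def2-SVP and of -32.5 kcal/mol at B3LYP-D3(BJ)/def2-TZVP: the reaction energy shifts by -5.9 kcal/mol. In this class, with 345 steps counted, shifts run from -6.6 kcal/mol to -5.5 kcal/mol in eight cases of ten, with a median of -6.1 kcal/mol; among those counted, this step lies inside that span. With a further step of this class in hand, the class's rule gives that step's reaction energy at B3LYP-D3(BJ)/def2-TZVP as the one at B3LYP-D3(BJ)/def2-SVP less 6.1 kcal/mol, give or take 0.6 kcal/mol (how far that span reaches from its median); the margin is on the shift between the two levels alone, not on how accurate either level is. Worked on this step, -26.6 kcal/mol less 6.1 kcal/mol makes -32.7 kcal/mol, where B3LYP-D3(BJ)/def2-TZVP gives -32.5 kcal/mol; the difference, 0.2 kcal/mol, is inside the margin.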